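The substrate `c1ccc(cc1)NC(/[CH:3]=[CH:8]/C(CC)=C/c1ccccc1)=O` has its reacting alkene between C8 and C3. C3 bears the carbonyl carbon of an amide whose nitrogen holds a phenyl ring. C8 bears a carbon of a second alkene; that carbon holds an ethyl group and is double-bonded to a carbon with a phenyl ring. In the furan `[cH:5]1[cH:1]o[cH:7][cH:9]1`, the ring oxygen is bonded to C1 and to C7, each of which carries one hydrogen; C5 is the ring neighbour of C1, and C9 the ring neighbour of C7. The step as drawn is `C(C)C(/[CH:8]=[CH:3]/C(Nc1ccccc1)=O)=C\c1ccccc1.[cH:7]1o[cH:1][cH:5][cH:9]1>>C(=C(/CC)[C@H:8]1[C@H:1]2O[C@@H:7]([C@@H:3]1C(Nc1ccccc1)=O)[CH:9]=[CH:5]2)/c1ccccc1`. The drawing shows a Diels-Alder reaction.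

Two bonds form, C8-C1 and C3-C7, and in the product the ring oxygen bridges C1 and C7. C8-C3, C1-C5 and C9-C7 drop to single bonds, and C5-C9 becomes double. The two ends of the alkene carry different groups, the amide carbonyl on C3 and the alkenyl group on C8. Which of the two new bonds has the shorter distance at the saddle point? How far have the bonds within each partner changed there? Which partner gives up charge to the other? A neural network potential named OrbMol v2 provided both energies and geometries. The potential was fitted to ωB97M-V/def2-TZVPD. Energies and geometries both include a correction from a small network taught on like steps at the potential's target DFT level.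

Charges and Wiberg bond orders are those of GFN2-xTB. For the two forming bonds, C8-C1 at the transition state, 2.04 Å, is shorter than C3-C7, 2.14 Å. Beside these distances stand a C8-C1 distance of 1.56 Å at the end of the path and a C3-C7 distance of 1.57 Å at the product end. The saddle point has a bond order of 0.41 for C8-C1 at the saddle point and a bond order of 0.36 for C3-C7. The alkene of the substrate shows a bond order of 1.37 for C8-C3. Within the furan ring the calculation shows a bond order of 1.29 for C1-C5, a bond order of 1.57 for C5-C9 and a bond order of 1.30 for C9-C7. On the question of charge, the furan has given up electron density at the saddle point, and the substrate has taken up electron density at the saddle point.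

How high is the barrier, and what energy separates the two sides of the step? Barriers are counted from the separate molecules, as gas-phase electronic energy. The computation finds an activation barrier of 23.8 kcal/mol. The step itself comes with a reaction energy of -7.1 kcal/mol, between the separated, relaxed molecules of both sides. A single starting conformer lies behind the barrier. The carbonyl group on the alkene lies under the diene (endo), and the other approach is not told here.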